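`Fc1cccc([C:5]#[N+:3][O-:2])c1.COC(=O)[C:9]#[C:6]C(F)(F)F`

Which bonds change in the step below, what is its barrier, and where does that barrier stand among the steps of its class?

An aryl ring with a fluorine meta to its point of attachment sits on C5, a methyl ester group sits on C9, and a trifluoromethyl group sits on C6. The whole reaction, with its labelled atoms, is `Fc1cccc([C:5]#[N+:3][O-:2])c1.COC(=O)[C:9]#[C:6]C(F)(F)F>>COC(=O)[c:9]1[c:5](-c2cccc(F)c2)[n:3][o:2][c:6]1C(F)(F)F`. As drawn, from left to right, this step is a 1,3-dipolar cycloaddition of a nitrile oxide to an alkyne.

One reactant holds the chain of C5, N3 and O2. C5 is triple-bonded to N3, and N3 is singly bonded to O2; N3 carries the formal positive charge and O2 the formal negative charge. The aryl ring is the only substituent on this chain. The other reactant is an alkyne in which C9 and C6 share a triple bond. Neither of these two carbons bears a hydrogen, and the two ends of the alkyne differ: C9 is bonded to the carbonyl carbon of the ester, and C6 to the carbon of the trifluoromethyl group.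

The step as drawn pairs C5 with C9 and O2 with C6. Two bonds form: C5-C9 and O2-C6. C5-N3 drops to a double bond, and C9-C6 drops to a double bond. At the saddle point the reacting atoms form a ring of five atoms.

The product has a new five-membered ring of C5, N3, O2, C6 and C9. In it C5 bears the aryl ring, C9 the ester group and C6 the trifluoromethyl group, while O2 is bonded to both N3 and C6 and neither atom carries a formal charge.

Gas phase, electronic energies, barriers from the separated molecules; the geometries come from B3LYP-D3(BJ)/def2-SVP. 10.9 kcal/mol at M06-2X/def2-TZVP, 7.3 kcal/mol at ωB97M-V/def2-TZVP: this step's barrier moves by -3.6 kcal/mol between the two. The 107 steps of its class computed alike show -2.9 kcal/mol in the median for that change, eight of ten between -3.8 kcal/mol and -1.5 kcal/mol: this step lies inside that span. In eight of ten or more of these steps the class's median, added to the barrier at M06-2X/def2-TZVP, gave the barrier at ωB97M-V/def2-TZVP to within 1.4 kcal/mol: on a next step of the class computed alike allow for that much. Held against this step: the sum, 8.0 kcal/mol, lies 0.7 kcal/mol from the barrier at ωB97M-V/def2-TZVP, 7.3 kcal/mol: inside the allowance.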